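What is the barrier of the elimination of `C[C@H:4]([CH2:5][N+:9](C)(C)[O-:7])C(F)(F)F` to `C=C(C)C(F)(F)F` and `CN(C)O`, and which numbers can stand for it?

C4 carries a methyl group, a trifluoromethyl group and H4, and it is bonded to the methylene carbon C5. C5 is attached to N9, which bears two methyl groups and O7. N9 has a formal positive charge and O7 a formal negative charge. In this step the H4-O7 bond forms, the H4-C4 bond breaks, the C5-N9 bond breaks, and C4-C5 rises to a double bond.

From these structures the forecaster reasoned that O7 would act as a strong internal base reaching back to H4. It thought that the main cost would be stretching two sigma bonds in one motion. The forecaster expected the trifluoromethyl group to make H4 more acidic and to lower the barrier somewhat. The forecaster expected the H4-O7 bond and the new carbon-carbon pi bond to outweigh the loss of the H4-C4 and C5-N9 bonds. It concluded that the step should be downhill.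

For the numbers, energies are given in electronic energy at ωB97M-V/def2-TZVP//B3LYP-D3(BJ)/def2-SVP in the gas phase, unless something else is named, and a barrier is counted from the reactant at its lowest located minimum. The calculation arrives at a barrier in electronic energy above the reactant at its lowest located minimum at ωB97M-V/def2-TZVP//B3LYP-D3(BJ)/def2-SVP in the gas phase that comes to 23.5 kcal/mol. The blind forecast of 25.0 kcal/mol for the barrier in electronic energy above the reactant at its lowest located minimum at ωB97M-V/def2-TZVP//B3LYP-D3(BJ)/def2-SVP in the gas phase came out 1.5 kcal/mol too high, which counts as a hit.

The two sides of the step differ by a reaction energy of 7.6 kcal/mol in electronic energy between the separate, relaxed molecules of the two sides at ωB97M-V/def2-TZVP//B3LYP-D3(BJ)/def2-SVP in the gas phase. The blind forecast of -3.0 kcal/mol for the reaction energy in electronic energy between the separate, relaxed molecules of the two sides at ωB97M-V/def2-TZVP//B3LYP-D3(BJ)/def2-SVP in the gas phase came out 10.6 kcal/mol too low.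

Now the same saddle point in other kinds of energy. Adding the vibrational ground level yields a barrier in electronic energy with zero-point energy above the reactant at its lowest located minimum at ωB97M-V/def2-TZVP//B3LYP-D3(BJ)/def2-SVP in the gas phase that comes to 19.0 kcal/mol. Next in the sequence stands a barrier in enthalpy above the reactant at its lowest located minimum at ωB97M-V/def2-TZVP//B3LYP-D3(BJ)/def2-SVP in the gas phase that comes to 19.2 kcal/mol. Free energy follows, with a barrier in free energy (harmonic, 1 atm) above the reactant at its lowest located minimum at ωB97M-V/def2-TZVP//B3LYP-D3(BJ)/def2-SVP in the gas phase that comes to 18.8 kcal/mol. Treating the low modes differently gives a barrier in free energy (low modes after Grimme, 1 atm) above the reactant at its lowest located minimum at ωB97M-V/def2-TZVP//B3LYP-D3(BJ)/def2-SVP in the gas phase that comes to 18.7 kcal/mol.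

The standard state of a free energy fixes the reference for each species: a pressure for a gas, a concentration for a dissolved species. With a concentration as the reference, the harmonic treatment gives a barrier in free energy (harmonic, 1 M) above the reactant at its lowest located minimum at ωB97M-V/def2-TZVP//B3LYP-D3(BJ)/def2-SVP in the gas phase that comes to 18.8 kcal/mol. The treatment of the low modes then gives a barrier in free energy (low modes after Grimme, 1 M) above the reactant at its lowest located minimum at ωB97M-V/def2-TZVP//B3LYP-D3(BJ)/def2-SVP in the gas phase that comes to 18.7 kcal/mol.

There remains the question of where the count starts. A second starting point stands beside the first, and from it the calculation reports a barrier in electronic energy above the minimum at the reactant end of the path at ωB97M-V/def2-TZVP//B3LYP-D3(BJ)/def2-SVP in the gas phase that comes to 23.5 kcal/mol.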